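`C[Se@@:4](=[O:7])[C@@:3](C)(C=O)[CH3:1]`

How far is the barrier of this reaction corrected, and what margin do I keep for a further reaction of its class?

The ring in which the bonds change, five reacting atoms at the saddle point, is made of O7, Se4, C3, C1 and H1, and the reaction is this: `C[Se@@:4](=[O:7])[C@@:3](C)(C=O)[CH3:1]>>C[Se:4][OH:7].C[C:3](C=O)=[CH2:1]`.

The step drawn here, read from left to right, is a selenoxide syn elimination.

Take the reactant atom by atom. Se4 carries three groups: a methyl group, O7 through a double bond, and C3 through a single bond. The molecule is neutral as drawn, with no formal charge on selenium or oxygen. C3 carries four groups and no hydrogen: Se4, an aldehyde group and two methyl groups. One of these two methyl groups is labelled: its carbon is C1, and one of its three hydrogens is H1. The other methyl group on C3, the aldehyde group and the methyl group on Se4 hold no reacting atom, and their own bonds stand as drawn on both sides of the arrow.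

Now read the arrow. H1 leaves C1: the bond H1-C1 breaks and the new bond H1-O7 forms. C3-Se4 breaks as well, so the selenium part and the carbon part separate, and one molecule on the left gives two on the right. Two bonds break here and one forms. The remaining two changes are changes of order: C1-C3 rises to a double bond and Se4-O7 drops to a single bond. Each of the five links around the ring at the saddle point is one of these five bonds. New on the right are a hydroxyl group on Se4, which keeps its methyl group, and a methylene end at C1, on a carbon that still bears the methyl group and the aldehyde group.

B3LYP-D3(BJ)/def2-SVP for energies, geometries and harmonic frequencies alike, an ideal gas at 298.15 K and 1 atm; in this class one molecule passes through the saddle point, and barriers count from the reactant at its lowest located minimum.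

The Gibbs free energy of activation is the electronic barrier plus the changes in zero-point energy and thermal enthalpy, plus the entropy term, which is minus the temperature times the change in entropy.

The barrier goes from 13.3 kcal/mol in electronic energy to 10.1 kcal/mol in free energy: by -3.2 kcal/mol.

Over 69 counted reactions of the class: a median of -3.6 kcal/mol, -4.3 kcal/mol to -3.0 kcal/mol for four in five; here it lies inside that range.

Among these reactions a correction of -3.6 kcal/mol brought the electronic barrier to the one in free energy, within a margin of 0.7 kcal/mol, in at least four cases in five.

Here: 13.3 kcal/mol less 3.6 kcal/mol leaves 9.7 kcal/mol, against 10.1 kcal/mol computed: 0.4 kcal/mol apart, inside the margin. On the same geometries the more reliable ωB97M-V/def2-TZVP gives this step an electronic barrier of 22.6 kcal/mol.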